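I start with what is drawn. The ethyl member is `CC[C:7](=[O:3])[N:5](C)[SiH:4](C)C>>CC/[C:7]([O:3][SiH:4](C)C)=[N:5]\C`. The hydrogen member is `C[N:5]([CH:7]=[O:3])[SiH:4](C)C>>C/[N:5]=[CH:7]/[O:3][SiH:4](C)C`. In both, Si4 carries two methyl groups and a hydrogen, and it sits on N5. N5 also carries a methyl group and is bonded to C7. C7 is double-bonded to O3.

I commit to the bond changes next. Si4-O3 forms. Si4-N5 breaks. C7-O3 drops to a single bond. N5-C7 rises to a double bond. The silicon moves from N5 to O3.

Now the one change. It stands on C7: an ethyl group in one member, a hydrogen in the other. C7 is in neither of the two bonds at silicon. It is the atom that joins N5 and O3, the two atoms that silicon moves between.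

What would that group do? The forecaster reasoned that the ethyl group on C7 would donate into the carbonyl and make O3 a better partner for silicon. It reasoned that this group would weaken the delocalization across the amide and loosen the N5 side. The forecaster thought that the ethyl group would also destabilize the reactant through the nearby methyl group on N5. The forecaster expected the least nucleophilic oxygen in the hydrogen member. The forecaster concluded that the ethyl member would have the lower barrier. It guessed a size for that gap as well.

The level is ωB97M-V/def2-TZVP//B3LYP-D3(BJ)/def2-SVP in the gas phase and the energies are given in electronic energy, unless something else is named; a barrier is counted from the reactant at its lowest located minimum. The blind forecast that the ethyl member would have the lower barrier holds: the barrier in electronic energy above the reactant at its lowest located minimum at ωB97M-V/def2-TZVP//B3LYP-D3(BJ)/def2-SVP in the gas phase for the hydrogen member, 17.6 kcal/mol, is higher than that for the ethyl member, 15.4 kcal/mol. In the calculation, the barrier in electronic energy above the reactant at its lowest located minimum at ωB97M-V/def2-TZVP//B3LYP-D3(BJ)/def2-SVP in the gas phase of the ethyl member lies 2.2 kcal/mol below that of the hydrogen member. As to the size, the blind forecast of 1.5 kcal/mol for the gap by which the ethyl member would lie below the other, both barriers taken in electronic energy above the reactant at its lowest located minimum at ωB97M-V/def2-TZVP//B3LYP-D3(BJ)/def2-SVP in the gas phase, came out 0.7 kcal/mol too small, which counts as a hit.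

I go to the two transition states now. The bond orders are of Wiberg's kind, in the IAO basis and the charges are IAO charges, at B3LYP-D3(BJ)/def2-SVP. My change sits on the atom that joins O3 and N5. I ask about Si4-O3, then Si4-N5, then the charges on Si4 and N5. The two members are about the same in the Si4-O3 distance, the Si4-N5 distance, the charge on Si4 and the charge on N5, all at the transition state.

Next I take the charge at O3. The ethyl member shows a charge of -0.53 e on O3 at the transition state of the ethyl member. The hydrogen member shows a charge of -0.51 e on O3 at the transition state of the hydrogen member.

Where on the path do these saddle points sit? The transition state is central in both members.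

Where does the step end? The reaction energy in electronic energy between the separate, relaxed molecules of the two sides at ωB97M-V/def2-TZVP//B3LYP-D3(BJ)/def2-SVP in the gas phase for the hydrogen member, 2.5 kcal/mol, is lower than that for the ethyl member, 4.6 kcal/mol.

One last look at the two barriers. The barrier in electronic energy above the reactant at its lowest located minimum at B3LYP-D3(BJ)/def2-SVP in the gas phase for the ethyl member, 17.5 kcal/mol, is lower than that for the hydrogen member, 20.0 kcal/mol.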